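Bonds to break, reading `CC(C)[C@:4]1(C)[O:3][O:5][O:1][CH2:8]1>>[O+:1]([O-:5])=[CH2:8].CC(C)[C:4](C)=[O:3]` left to right: C8-C4 and O5-O3. As drawn, from left to right, this step is a cycloreversion of a primary ozonide to a carbonyl oxide and a carbonyl compound. Note to self on the reactant `CC(C)[C@@:4]1(C)[CH2:8][O:1][O:5][O:3]1`: it's a five-membered ring, C4, O3, O5, O1, C8 and back to C4, with three oxygens in a row. C4 carries a methyl and an isopropyl group and is a stereocentre; C8 is a methylene carbon. The two cuts leave two fragments. C8, O1 and O5 make the carbonyl oxide `[CH2:8]=[O+:1][O-:5]`: C8-O1 rises to a double bond, with the formal positive charge on O1 and the formal negative charge on O5. C4 and O3 make the ketone `C[C:4](=[O:3])C(C)C`: O3-C4 rises to a double bond, and the stereocentre at C4 is gone. The barriers told here are electronic energies, all at B3LYP-D3(BJ)/def2-SVP; the structures are the gas-phase ones throughout, and a solvent model is laid on them in single-point calculations; every barrier is taken from the reactant at its lowest located minimum. For this step a barrier of 18.8 kcal/mol in the gas phase stands beside one of 17.1 kcal/mol in a conductor-like polarizable continuum model of toluene; that makes a shift of -1.7 kcal/mol. Among the steps counted for the class, 32 in all, the median of the shifts is -1.6 kcal/mol, and -1.8 kcal/mol to -1.2 kcal/mol is the span of eight in ten; this step belongs to those counted and lies within that span. Should a further step of the class come up, the class's rule gives that step's barrier in the conductor-like model of toluene as the one in the gas phase less 1.6 kcal/mol, in most cases within 0.4 kcal/mol, the span's greatest distance from the median; such a margin leaves the continuum model's own error aside. Taking this step as the case, 18.8 kcal/mol less 1.6 kcal/mol is 17.2 kcal/mol, beside 17.1 kcal/mol computed in the conductor-like model of toluene; the two lie 0.1 kcal/mol apart, inside the margin; without the 1.6 kcal/mol of the rule the gap is 1.7 kcal/mol.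

How often such an estimate holds was counted on some computed cases of the class; for further cases it may hold less often.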